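Let us start with what sits where on `O=[C:3]1[O:8][C@@H:1]2[CH:4]=[CH:5][C@@:11]1(F)[CH:9]=[C:10]2c1ccco1`. Fluorine is on C11, a bridgehead carbon that also holds C3 of the lactone bridge. At the other bridgehead, C1 carries a hydrogen and O8, and its neighbour C10 bears the furyl group. Written out in full, the step we want to think through is `O=[C:3]1[O:8][C@@H:1]2[CH:4]=[CH:5][C@@:11]1(F)[CH:9]=[C:10]2c1ccco1>>O=[C:3]=[O:8].F[c:11]1[cH:5][cH:4][cH:1][c:10](-c2ccco2)[cH:9]1`. As drawn, from left to right, this step is a retro-Diels-Alder loss of carbon dioxide from the bicyclic adduct of a 2-pyrone and an alkyne. We can read off the drawing that C11-C3 and C1-O8 break. C3 and O8 leave as carbon dioxide, and the six remaining carbons become a benzene ring.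

Before any numbers, how high should this barrier be? The forecaster reasoned that both sigma bonds would break in the same event. The forecaster thought that the fluorine on C11 would weaken the adjacent carbon-carbon bond and stabilise a partial charge at that carbon. It reasoned that the furyl group on C10 would help delocalise the electrons at the transition state. The forecaster concluded that the barrier should lie on the lower side for its family. For the reaction energy, the forecaster argued that carbon dioxide and the new aromatic ring would outweigh the two lost sigma bonds. It assumed that the fluorine and furyl groups would not alter that balance much.

We need one convention on the board: unless something else is named, an energy here is an electronic energy at ωB97M-V/def2-TZVP on geometries from B3LYP-D3(BJ)/def2-SVP in the gas phase, and a barrier is counted from the reactant at its lowest located minimum. The calculation finds a 20.0 kcal/mol barrier in electronic energy above the reactant at its lowest located minimum at ωB97M-V/def2-TZVP//B3LYP-D3(BJ)/def2-SVP in the gas phase. The blind forecast of 27.0 kcal/mol for the barrier in electronic energy above the reactant at its lowest located minimum at ωB97M-V/def2-TZVP//B3LYP-D3(BJ)/def2-SVP in the gas phase was 7.0 kcal/mol too high.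

From this bare electronic energy we walk through the other kinds. Zero-point energy is the vibrational energy that every molecule retains in its lowest vibrational state. With that term included, we arrive at an 18.3 kcal/mol barrier in electronic energy with zero-point energy above the reactant at its lowest located minimum at ωB97M-V/def2-TZVP//B3LYP-D3(BJ)/def2-SVP in the gas phase. Enthalpy comes next, with an 18.5 kcal/mol barrier in enthalpy above the reactant at its lowest located minimum at ωB97M-V/def2-TZVP//B3LYP-D3(BJ)/def2-SVP in the gas phase. For free energy we have an 18.0 kcal/mol barrier in free energy (harmonic, 1 atm) above the reactant at its lowest located minimum at ωB97M-V/def2-TZVP//B3LYP-D3(BJ)/def2-SVP in the gas phase. The treatment of the low modes gives an 18.1 kcal/mol barrier in free energy (low modes after Grimme, 1 atm) above the reactant at its lowest located minimum at ωB97M-V/def2-TZVP//B3LYP-D3(BJ)/def2-SVP in the gas phase. A change of standard state brings us to an 18.0 kcal/mol barrier in free energy (harmonic, 1 M) above the reactant at its lowest located minimum at ωB97M-V/def2-TZVP//B3LYP-D3(BJ)/def2-SVP in the gas phase. That same change, with the low modes treated as before, leaves us with an 18.1 kcal/mol barrier in free energy (low modes after Grimme, 1 M) above the reactant at its lowest located minimum at ωB97M-V/def2-TZVP//B3LYP-D3(BJ)/def2-SVP in the gas phase.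

From where do we count? The minimum at the reactant end of the path is a starting point of its own, and from there we have a 19.2 kcal/mol barrier in electronic energy above the minimum at the reactant end of the path at ωB97M-V/def2-TZVP//B3LYP-D3(BJ)/def2-SVP in the gas phase.

Now, where does the step lead? We find a reaction energy in electronic energy between the minima at the two ends of the path at ωB97M-V/def2-TZVP//B3LYP-D3(BJ)/def2-SVP in the gas phase that comes to -51.3 kcal/mol. We also have a reaction energy in electronic energy between the minima at the two ends of the path at B3LYP-D3(BJ)/def2-SVP in the gas phase that comes to -56.5 kcal/mol. We then write down a reaction energy in electronic energy between the separate, relaxed molecules of the two sides at ωB97M-V/def2-TZVP//B3LYP-D3(BJ)/def2-SVP in the gas phase that comes to -46.9 kcal/mol. The blind forecast of -42.0 kcal/mol for the reaction energy in electronic energy between the separate, relaxed molecules of the two sides at ωB97M-V/def2-TZVP//B3LYP-D3(BJ)/def2-SVP in the gas phase was 4.9 kcal/mol too high.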